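Which groups sit on or next to the reacting atoms of `NC(N)(C[CH2:2]O)[C:4](O)=[O:9]>>NC1(N)C[CH:2](O)[C:4]1(O)[OH:9]`? The reactant is one open-chain molecule with no ring. C2 is its end carbon: it bears a hydroxyl group and two hydrogens, H2 among them. C4 is the carbon of a carboxylic acid group, double-bonded to O9 and single-bonded to a hydroxyl group. C4 stands directly on a carbon that bears two amino groups, and one methylene carbon joins that carbon to C2.

This step is classed by the bonds that change in it: a carbon-carbon bond forms, a hydrogen-oxygen bond forms, a carbon-hydrogen bond breaks and a carbon-oxygen double bond becomes a single bond; the other members are steps that start from one molecule, taken from two public data sets and computed anew, that share this pattern. Membership goes by the changing bonds and by which of them share an atom, not by what else the molecule bears; the largest member has 10 non-hydrogen atoms.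

Which bonds change, and between which atoms? The C2-H2 bond breaks, and H2 ends up on O9 in a new O9-H2 bond. Between the two carbons at the ends of the chain, the new C2-C4 bond forms. C4-O9 drops to a single bond.

What shape do the reacting atoms take at the saddle point? There, C2, H2, O9 and C4 form a ring of four atoms.

What is new in the product? It holds a ring of four carbons, closed by C2-C4. C2 now bears its hydroxyl group and one hydrogen. C4 now bears two hydroxyl groups, and one of them is O9 with the former H2 on it.

In this class one molecule passes through the saddle point; its barriers here are measured from the minimum at the reactant end of the path, at B3LYP-D3(BJ)/def2-SVP, gas phase, on that level's own geometries and harmonic frequencies. A barrier with zero-point energy is the electronic barrier plus the change in the energy that vibrations retain at absolute zero. This step's barrier is 90.8 kcal/mol in electronic energy and 86.5 kcal/mol with zero-point energy: a correction of -4.3 kcal/mol. -3.5 kcal/mol is the median correction over 96 of the class's steps, and -4.5 kcal/mol to -2.6 kcal/mol holds four in five of them; the step told here lies inside that range. An estimate for a further step of the class: its electronic barrier with 3.5 kcal/mol taken off, give or take 1.0 kcal/mol; at least four counted steps in five bear that out. Tried on this step: 90.8 kcal/mol with 3.5 kcal/mol taken off comes to 87.3 kcal/mol; the calculation gives 86.5 kcal/mol: 0.8 kcal/mol off, inside the margin.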